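`CO[C:3]1=[C:2](OC)[C@@H:5](c2ccco2)[C:7]1=O`

Methoxy groups sit on C2 and C3, the two carbons of the ring double bond; a furan ring is attached to C5 through the furan carbon next to its oxygen; and C7, bonded to C5, carries the ketone oxygen: `CO[C:3]1=[C:2](OC)[C@@H:5](c2ccco2)[C:7]1=O>>CO[C:3](/[C:2](OC)=[CH:5]\c1ccco1)=[C:7]=O`. The step drawn here, read from left to right, is an electrocyclic ring opening of a cyclobutenone to a vinylketene. The molecule on the left is built on a four-membered carbon ring. C7 closes that ring by its bonds to C3 and C5. C5 is the ring's one carbon with a hydrogen on it, and it is drawn as a stereocentre. The molecule on the right is an open chain, and the furan ring is the one ring it has. C7-C5 breaks, and no new bond joins two atoms that were apart. C7-C3 rises to a double bond, so C7 becomes the middle carbon of the ketene unit, double-bonded to C3 on one side and to its oxygen on the other. C2-C5 rises to a double bond, so C5 becomes an alkene carbon and its stereocentre is gone. C3-C2 drops to a single bond, and this bond links the ketene unit to the alkene. The alkene is drawn with the furan ring and C3 on the same side of its double bond. The two levels differ in how the energy is computed, not in the structures: the geometries are those of B3LYP-D3(BJ)/def2-SVP; electronic energies in the gas phase are used throughout; a reaction energy is the difference between the minima at the two ends of the path. At B3LYP-D3(BJ)/def2-SVP this step's reaction energy is 14.5 kcal/mol; at B3LYP-D3(BJ)/def2-TZVP it is 12.6 kcal/mol; that is a shift of -1.9 kcal/mol. In this class, with 127 steps counted, the median shift is -1.7 kcal/mol and eight of ten fall between -2.2 kcal/mol and -1.0 kcal/mol; this step, one of those counted, lies inside that span. Given a further step of the class, its reaction energy at B3LYP-D3(BJ)/def2-SVP less 1.7 kcal/mol stands for the one at B3LYP-D3(BJ)/def2-TZVP; 0.7 kcal/mol is the margin, that span's farthest reach from its median; it is the shift's spread that the margin measures: how near either level comes to the true value is another matter. For this step the rule yields 14.5 kcal/mol less 1.7 kcal/mol, that is 12.8 kcal/mol, where B3LYP-D3(BJ)/def2-TZVP gives 12.6 kcal/mol, 0.2 kcal/mol away, inside the margin.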